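Look at what is drawn before you think about energies. One molecule is `C1C[C:9](=[CH2:3])[C:8]1=[CH2:6]`: a four-membered ring in which the neighbouring atoms C8 and C9 each carry an exocyclic methylene group, C6 on C8 and C3 on C9. The other is `CCOC[CH:5]=[O:4]`: an aldehyde whose carbonyl carbon C5 bears the ethoxymethyl group and whose oxygen is O4.

What can these atoms do when the two molecules meet? Write the change out and you get `C1C[C:9](=[CH2:3])[C:8]1=[CH2:6].CCOC[CH:5]=[O:4]>>CCOC[C@@H:5]1[CH2:6][C:8]2=[C:9](CC2)[CH2:3][O:4]1`. Two bonds form: C6-C5 and C3-O4. C8-C9 rises to a double bond, C6-C8 and C9-C3 each drop to a single bond, and C5-O4 drops to a single bond. The new six-membered ring holds C3, O4, C5, C6, C8 and C9, and it stays fused to the four-membered ring. The ethoxymethyl group stays on C5, next to O4 and C6 in the new ring.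

So where is the fork? The bonds offer none: both paths make C6-C5 and C3-O4 and reach one product, `CCOC[C@@H]1CC2=C(CC2)CO1`. The paths go by two names, endo and exo, and in each the reacting atoms form a ring of six atoms at the transition state.

What would you guess from the structures alone? The forecaster reasoned that a saturated chain would offer no orbital overlap with the diene. The forecaster expected mild contact between the chain and the diene framework to count against endo, and it expected some attraction between the chain and the diene to count for endo. It reasoned that a chain this small and flexible could rotate to soften either effect. The forecaster judged that the two barriers would come out about the same, with a gap too small to call a real preference.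

Now the energies: here the level is ωB97M-V/def2-TZVP//B3LYP-D3(BJ)/def2-SVP in the gas phase, energies are told in electronic energy and a barrier is measured from the separated molecules, save where something else is named. The blind forecast that the two barriers would come out about the same does not hold: the barrier in electronic energy above the separated molecules at ωB97M-V/def2-TZVP//B3LYP-D3(BJ)/def2-SVP in the gas phase on the exo path, 25.5 kcal/mol, is higher than that on the endo path, 23.4 kcal/mol. As for the size of the split, the blind forecast of 0.6 kcal/mol for the gap between the two barriers in electronic energy above the separated molecules at ωB97M-V/def2-TZVP//B3LYP-D3(BJ)/def2-SVP in the gas phase came out 1.5 kcal/mol too small.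

How does that read when you set the two paths side by side? The barrier in electronic energy above the separated molecules at ωB97M-V/def2-TZVP//B3LYP-D3(BJ)/def2-SVP in the gas phase of the endo path lies 2.1 kcal/mol below that of the exo path. The endo path is favoured over the exo path, of the paths computed.

And the energy of the whole change, from the separated molecules to the product? The reaction energy in electronic energy between the separate, relaxed molecules of the two sides at ωB97M-V/def2-TZVP//B3LYP-D3(BJ)/def2-SVP in the gas phase on the exo path, -24.3 kcal/mol, and that on the endo path, -24.4 kcal/mol, are about the same.

Next, look inside the transition states. Bond orders are Wiberg bond orders in the IAO basis, at B3LYP-D3(BJ)/def2-SVP. Where along the path do they stand? The transition state is central in both paths. What about the progress of the two forming bonds? The two paths are about the same in the mean share of their change in bond order that the two forming bonds have made, the share of its change in bond order that C6-C5 has made, the share of its change in bond order that C3-O4 has made and the synchronicity, all at the transition state. Now take the endo path on its own and compare its two forming bonds: C6-C5 is further along than C3-O4 at the endo transition state.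

One more pair of barriers stands beside the ones you have seen. The barrier in electronic energy above the separated molecules at B3LYP-D3(BJ)/def2-SVP in the gas phase on the endo path, 17.0 kcal/mol, is lower than that on the exo path, 19.6 kcal/mol.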